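Off the drawing, groups on the reacting atoms: `CCS[C:4]([N-:8][N+:2]#[C:9]C)=[O:5]>>CCS[c:4]1[n:8][n:2][c:9](C)[o:5]1`. C9 carries a methyl group and is triple-bonded to N2, which has the formal positive charge. N2 is bound to N8, which has the formal negative charge, and N8 is bound to the carbonyl carbon C4. C4 holds O5 as its carbonyl oxygen and also bears an ethyl group through sulfur. The reactant is one open-chain molecule with opposite formal charges on two neighbouring nitrogens, and the drawing has no second partner. The product is a neutral isomer of it. In the one step drawn, C9-O5 forms, and that is the one new bond, joining the two ends of the chain. In the same step C4-O5 drops to a single bond, N8-C4 rises to a double bond, and C9-N2 goes from triple to double as drawn. The new ring has five atoms. O5 now links C4 and C9.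

A card (a summary in numbers, counted over reactions of one class) of this reaction's class rests on 30 reactions that we have computed ourselves; each is, as drawn, a ring closure of an N-acyl nitrile imine to a 1,3,4-oxadiazole; these reactions all start from a nitrile imine whose nitrile carbon bears a carbon group and whose end nitrogen bears an acyl group, an alkoxycarbonyl group or a carbonyl group with a group bound through sulfur. Electronic energies throughout, at ωB97M-V/def2-TZVP//B3LYP-D3(BJ)/def2-SVP in the gas phase; barriers are measured from the minimum at the reactant end of the path. With 4.9 kcal/mol as their median, eight of ten of the card's barriers fall between 4.3 kcal/mol and 5.7 kcal/mol. For a member left out, the estimate by the others' median lies 0.6 kcal/mol from its calculated barrier on the mean; it comes within two kcal/mol for 93% of the members. For this reaction the estimate, the median of the other members, is 4.9 kcal/mol. This reaction's own calculation finds a barrier of 5.1 kcal/mol. Of the card's barriers eight in ten fill a range, and this one lies inside it. By 0.2 kcal/mol the estimate is too low: a miss smaller than the card's mean error, 0.6 kcal/mol. At the saddle point, C9-O5: between 2.26 Å and 2.33 Å in eight of ten of the card's reactions, 2.32 Å by the card's estimate, 2.28 Å in the calculation.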